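How do I read this step atom by atom, `C[Si](C)(C)[C:4]1=[CH:1][C:8](=O)[C@H:2]1C#N>>C[Si](C)(C)/[C:4]([CH:1]=[C:8]=O)=[CH:2]\C#N`?

On the left, in `C[Si](C)(C)[C:4]1=[CH:1][C:8](=O)[C@H:2]1C#N`, a trimethylsilyl group sits on C4, a cyano group and a hydrogen sit on C2, and C8 carries the carbonyl oxygen. The step drawn here, read from left to right, is an electrocyclic ring opening of a cyclobutenone to a vinylketene.

The ring on the left is a four-membered cyclic ketone with one double bond in it. It runs from C4 through C1 and C8 to C2, and C2 is its drawn stereocentre. C8-C2 breaks, and that is the one link lost between two atoms; no pair of atoms is newly joined. C4-C2 rises to a double bond, C8-C1 rises to a double bond, and C1-C4 drops to a single bond. The right-hand molecule, `C[Si](C)(C)/[C:4]([CH:1]=[C:8]=O)=[CH:2]\C#N`, is an open chain. C8 stands at one end of it, doubly bonded both to C1 and to the oxygen. C4 carries the trimethylsilyl group and C1, while C2 carries a hydrogen and the cyano group, which is drawn on the same side of the new double bond as the trimethylsilyl group.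

By reaction energy is meant the difference between the minima at the two ends of the path; both levels are run on one set of geometries, from B3LYP-D3(BJ)/def2-SVP; the comparison is of electronic energies in the gas phase. At B3LYP-D3(BJ)/def2-SVP this step's reaction energy is -7.7 kcal/mol; at ωB97M-V/def2-TZVP it is -4.1 kcal/mol; the shift is +3.6 kcal/mol. Among the 127 steps counted for this class, the same change of level shifts the reaction energy by +3.3 kcal/mol in the median, by +1.9 kcal/mol to +5.0 kcal/mol in eight of ten; this step, one of those counted, lies inside that span. With a further step of this class in hand, the class's rule gives its reaction energy at ωB97M-V/def2-TZVP as the one at B3LYP-D3(BJ)/def2-SVP plus 3.3 kcal/mol; the margin is 1.7 kcal/mol, as far as that span reaches from the median; what the margin covers is the shift's spread among the counted steps, not the error of either level. For this step the rule yields -7.7 kcal/mol plus 3.3 kcal/mol, that is -4.4 kcal/mol, where ωB97M-V/def2-TZVP gives -4.1 kcal/mol, a gap of 0.3 kcal/mol, inside the margin.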